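What sits on the reacting atoms can be read from the drawing before any energy is asked for: `CN(C)[C:6](COC/[CH:7]=[CH:4]/[CH:5]=[CH2:3])=[CH2:2]>>CN(C)[C@@:6]12COC[C@@H:7]1[CH:4]=[CH:5][CH2:3][CH2:2]2`. C6 carries the dimethylamino group and is doubly bonded to the methylene end C2. C7 is doubly bonded to C4, and C4 is joined through C5 to the methylene end C3. A chain of methylene, oxygen and methylene links C7 to C6. Two bonds form, C3-C2 and C7-C6. C2-C6 drops to a single bond, C3-C5 drops to a single bond, C4-C7 drops to a single bond, and C5-C4 rises to a double bond. The dimethylamino group stays on C6. The product as drawn holds a six-membered ring and a five-membered ring.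

As drawn, from left to right, this step is an intramolecular Diels-Alder reaction.

What has to be known next? The saddle point and the minima on both sides were optimised at B3LYP-D3(BJ)/def2-SVP, and every other level here is a single point on those structures. Here the level is B3LYP-D3(BJ)/def2-SVP in the gas phase, energies are told in electronic energy and a barrier is measured from the reactant at its lowest located minimum, save where something else is named. How much does the barrier depend on the level chosen for these structures? Does each shift run the same way? And what becomes of the reaction energy?

Start with the change that touches one term: the same functional, the same basis set, the dispersion term removed. With B3LYP-D3(BJ)/def2-SVP as the reference, B3LYP/def2-SVP//B3LYP-D3(BJ)/def2-SVP gives a barrier, counted from the reactant at its lowest located minimum, that is 6.7 kcal/mol higher, in electronic energy in the gas phase. Now test the basis set: here the dispersion term stays and the basis set alone changes. With B3LYP-D3(BJ)/def2-SVP as the reference, B3LYP-D3(BJ)/6-31G(d)//B3LYP-D3(BJ)/def2-SVP moves the barrier, counted from the reactant at its lowest located minimum, by no more than 0.7 kcal/mol, in electronic energy in the gas phase: the two values count as about the same. That leaves three levels that differ from the reference in functional and in basis set at once, and each needs its own answer. Taking them one at a time, with B3LYP-D3(BJ)/def2-SVP as the reference, M06-2X/def2-TZVP//B3LYP-D3(BJ)/def2-SVP gives a barrier, counted from the reactant at its lowest located minimum, that is 6.2 kcal/mol higher, in electronic energy in the gas phase. Next, from B3LYP-D3(BJ)/def2-SVP to PBE0-D3(BJ)/def2-TZVP//B3LYP-D3(BJ)/def2-SVP the barrier, counted from the reactant at its lowest located minimum, moves by 0.0 kcal/mol: the two values count as about the same; both barriers are in electronic energy in the gas phase. And for the third, with B3LYP-D3(BJ)/def2-SVP as the reference, ωB97X-D/6-311+G(d,p)//B3LYP-D3(BJ)/def2-SVP gives a barrier, counted from the reactant at its lowest located minimum, that is 5.6 kcal/mol higher, in electronic energy in the gas phase.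

A shift is a difference; what are the barriers themselves? Keeping the structures of the saddle point and of the minima on both sides as B3LYP-D3(BJ)/def2-SVP gave them, the barrier in electronic energy above the reactant at its lowest located minimum in the gas phase is 23.0 kcal/mol at B3LYP-D3(BJ)/def2-SVP, 29.7 kcal/mol at B3LYP/def2-SVP, 22.3 kcal/mol at B3LYP-D3(BJ)/6-31G(d), 29.2 kcal/mol at M06-2X/def2-TZVP, 23.0 kcal/mol at PBE0-D3(BJ)/def2-TZVP and 28.6 kcal/mol at ωB97X-D/6-311+G(d,p).

One quantity is still open: how does the product stand against the reactant at each of these levels? For the level of the geometry, the calculation finds a -26.4 kcal/mol reaction energy between the reactant and the product, each at its lowest located minimum, in electronic energy at B3LYP-D3(BJ)/def2-SVP in the gas phase. With the dispersion term removed, the entry is a -19.7 kcal/mol reaction energy between the reactant and the product, each at its lowest located minimum, in electronic energy at B3LYP/def2-SVP//B3LYP-D3(BJ)/def2-SVP in the gas phase. The change of basis set brings a -27.5 kcal/mol reaction energy between the reactant and the product, each at its lowest located minimum, in electronic energy at B3LYP-D3(BJ)/6-31G(d)//B3LYP-D3(BJ)/def2-SVP in the gas phase. Among the three remaining levels, the first shows a -27.7 kcal/mol reaction energy between the reactant and the product, each at its lowest located minimum, in electronic energy at M06-2X/def2-TZVP//B3LYP-D3(BJ)/def2-SVP in the gas phase. The second shows a -32.3 kcal/mol reaction energy between the reactant and the product, each at its lowest located minimum, in electronic energy at PBE0-D3(BJ)/def2-TZVP//B3LYP-D3(BJ)/def2-SVP in the gas phase. The third shows a -32.2 kcal/mol reaction energy between the reactant and the product, each at its lowest located minimum, in electronic energy at ωB97X-D/6-311+G(d,p)//B3LYP-D3(BJ)/def2-SVP in the gas phase.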